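`N#C[C:2]1([N+:1](=[O:3])[O-:8])CCCC[CH2:7]1`

C2 is a ring carbon that carries two groups at once: a nitro group, bonded through N1, and a cyano group. The ring has six members, all carbon. C7 is the ring neighbour of C2, a methylene carbon, and one of its two hydrogens is named H7. The nitro group has O3 drawn double-bonded to N1 and O8 drawn with the formal negative charge, while N1 holds the formal positive charge. So H7 stands on C7, O8 belongs to the group on C2, and C7 is bonded to C2.

The reaction as drawn is `N#C[C:2]1([N+:1](=[O:3])[O-:8])CCCC[CH2:7]1>>N#C[C:2]1=[CH:7]CCCC1.[N:1](=[O:3])[OH:8]`. As drawn, from left to right, this step is a five-centre loss of nitrous acid from a nitroalkane.

Reading the two sides against each other, H7-C7 breaks, H7-O8 forms and C2-N1 breaks, and C7-C2 rises to a double bond in the ring. The atoms N1, O3, O8 and H7 end up in one small molecule, while the cyano group stays on C2. All six ring carbons stay in the ring, with the double bond between C2 and C7. What the drawing leaves open is the route between the two sides: where the energy peaks, and how the changes in these bonds are spaced along the way.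

For the numbers along the way, energies are given in electronic energy at B3LYP-D3(BJ)/def2-SVP in the gas phase and a barrier is counted from the minimum at the reactant end of the path, unless something else is named. The bond orders are of Wiberg's kind, in the IAO basis.

Look at H7 between C7 and O8, and at N1 on C2: once 26% of the stretch of the path in which the bonds change lies behind, the electronic energy at B3LYP-D3(BJ)/def2-SVP in the gas phase has come to 18.0 kcal/mol above the minimum at the reactant end of the path; H7-O8 measures 2.06 Å (bond order 0.03), H7-C7 measures 1.10 Å (0.90), C2-N1 measures 1.97 Å (0.54).

Where does the transition state lie? The transition state is reached at 76% of the stretch of the path in which the bonds change. And how far have the bonds come there? Judged by how far the bond changes have come at the transition state, 59% on average (under 40% early, over 60% late), the transition state is central; the per cent of the stretch says where it lies on the way, which is another measure. How high does it stand? The calculation gives a barrier that comes to 40.7 kcal/mol in electronic energy above the minimum at the reactant end of the path at B3LYP-D3(BJ)/def2-SVP in the gas phase. Beside it stands a barrier that comes to 45.6 kcal/mol in electronic energy above the minimum at the reactant end of the path at ωB97M-V/def2-TZVP//B3LYP-D3(BJ)/def2-SVP in the gas phase.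

Do H7-C7 and H7-O8 change together or one after the other? Along the path H7-C7 and H7-O8 change together. Along the path the bonds change in one stage. Bond by bond, H7-C7 has made half of its change by 75% of the stretch of the path in which the bonds change, and H7-O8 has made half of its change by 77% of that stretch. What of C2-N1, the bond that ties the nitro nitrogen to the ring? C2-N1 has made half of its change by 54% of that stretch.

Now look again at H7, O8, C7 and N1: once 96% of the stretch of the path in which the bonds change lies behind, the electronic energy at B3LYP-D3(BJ)/def2-SVP in the gas phase has come to 27.1 kcal/mol above the minimum at the reactant end of the path; H7-O8 measures 0.99 Å (bond order 0.76), H7-C7 measures 1.79 Å (0.07), C2-N1 measures 2.33 Å (0.05). The path goes on beyond the point at 96% of that stretch: the energy there is still 16.3 kcal/mol above the minimum at the product end of the path. The step carries a reaction energy of 10.8 kcal/mol in electronic energy between the minima at the two ends of the path at B3LYP-D3(BJ)/def2-SVP in the gas phase.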